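On the board we have `C[Si](C)(C)[C:4]1=[C:5](C)[CH2:1][C:7](=[O:8])[CH2:2]1>>C[Si](C)(C)[C:4]([C:5](C)=[CH2:1])=[CH2:2].[C-:7]#[O+:8]`. We start with the ring on the left, which has five atoms. C7 carries the carbonyl oxygen O8 and stands between the methylene carbons C1 and C2. C1 is joined to C5 and C2 to C4, and the ring double bond C4-C5 carries a trimethylsilyl group on C4 and a methyl group on C5.

As drawn, from left to right, this step is a cheletropic loss of carbon monoxide from a cyclic ketone to a diene.

Two bonds break, C2-C7 and C1-C7, and C7 leaves with O8 as carbon monoxide. C2-C4 and C5-C1 each rise to a double bond, C7-O8 rises to a triple bond, and C4-C5 drops to a single bond. On the right the silyl group still stands on C4 and the methyl group on C5, and C1 and C2 are now the methylene ends of the diene.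

The saddle point and the minima on both sides are optimised at B3LYP-D3(BJ)/def2-SVP, and every other level is a single point on those geometries. How high does this saddle point lie above the ketone? What number does each level give for the same structures? And what is the size of each shift against the level of the geometry?

We fix the convention on the board: the level is B3LYP-D3(BJ)/def2-SVP in the gas phase and the energies are given in electronic energy, unless something else is named; a barrier is counted from the reactant at its lowest located minimum.

Now the barrier, level by level. With the saddle point and the minima on both sides kept as optimised at B3LYP-D3(BJ)/def2-SVP, the barrier in electronic energy above the reactant at its lowest located minimum in the gas phase comes to 55.6 kcal/mol at B3LYP-D3(BJ)/def2-SVP, 55.8 kcal/mol at B3LYP/6-31G(d), 56.7 kcal/mol at M06-2X/6-31G(d), 55.4 kcal/mol at M06-2X/def2-TZVP, 57.8 kcal/mol at ωB97M-V/def2-TZVP and 64.3 kcal/mol at ωB97X-D/def2-SVP.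

We turn to the right-hand side of the arrow, the diene and carbon monoxide as separate molecules. We write down a 33.7 kcal/mol reaction energy in electronic energy between the separate, relaxed molecules of the two sides at B3LYP-D3(BJ)/def2-SVP in the gas phase, and beside it a 30.7 kcal/mol reaction energy in electronic energy between the separate, relaxed molecules of the two sides at B3LYP/6-31G(d)//B3LYP-D3(BJ)/def2-SVP in the gas phase. The next entry on the board is a 31.6 kcal/mol reaction energy in electronic energy between the separate, relaxed molecules of the two sides at M06-2X/6-31G(d)//B3LYP-D3(BJ)/def2-SVP in the gas phase, and under it comes a 26.4 kcal/mol reaction energy in electronic energy between the separate, relaxed molecules of the two sides at M06-2X/def2-TZVP//B3LYP-D3(BJ)/def2-SVP in the gas phase. The column closes with a 27.7 kcal/mol reaction energy in electronic energy between the separate, relaxed molecules of the two sides at ωB97M-V/def2-TZVP//B3LYP-D3(BJ)/def2-SVP in the gas phase, and then a 37.6 kcal/mol reaction energy in electronic energy between the separate, relaxed molecules of the two sides at ωB97X-D/def2-SVP//B3LYP-D3(BJ)/def2-SVP in the gas phase.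

Back to the saddle point, for the shifts against the level of the geometry, in the same order as the barriers. We begin at the top of the list: in electronic energy in the gas phase, the change from B3LYP-D3(BJ)/def2-SVP to B3LYP/6-31G(d)//B3LYP-D3(BJ)/def2-SVP moves the barrier, counted from the reactant at its lowest located minimum, by 0.2 kcal/mol, which counts as about the same. Next on the board, in electronic energy in the gas phase, the change from B3LYP-D3(BJ)/def2-SVP to M06-2X/6-31G(d)//B3LYP-D3(BJ)/def2-SVP raises the barrier, counted from the reactant at its lowest located minimum, by 1.1 kcal/mol. We keep the same name and take its other basis set: in electronic energy in the gas phase, the change from B3LYP-D3(BJ)/def2-SVP to M06-2X/def2-TZVP//B3LYP-D3(BJ)/def2-SVP moves the barrier, counted from the reactant at its lowest located minimum, by 0.3 kcal/mol, which counts as about the same. Two entries remain, and the first of them is this: in electronic energy in the gas phase, the change from B3LYP-D3(BJ)/def2-SVP to ωB97M-V/def2-TZVP//B3LYP-D3(BJ)/def2-SVP raises the barrier, counted from the reactant at its lowest located minimum, by 2.2 kcal/mol. For the last entry, in electronic energy in the gas phase, the change from B3LYP-D3(BJ)/def2-SVP to ωB97X-D/def2-SVP//B3LYP-D3(BJ)/def2-SVP raises the barrier, counted from the reactant at its lowest located minimum, by 8.7 kcal/mol.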